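`CC(=O)N(C)[C@H:1](C)[CH2:8][N+:5](C)(C)[O-:3]>>CC(=O)N(C)[C:1](C)=[CH2:8].C[N:5](C)[OH:3]`

`C[C@@H:1](C(F)(F)F)[CH2:8][N+:5](C)(C)[O-:3]>>C[C:1](C(F)(F)F)=[CH2:8].C[N:5](C)[OH:3]`

The two reactions drawn here belong to one class: read from left to right, each is a Cope elimination.

A single group separates the two structures: the acetyl(methyl)amino member carries an acetyl(methyl)amino group on C1 where the trifluoromethyl member carries a trifluoromethyl group. Each starting molecule is an amine oxide: N5 bears two methyl groups and a formal positive charge, and O3, bonded to N5, bears a formal negative charge. The remaining bond from N5 runs to the methylene carbon C8, and C8 is bonded to C1. Besides the varied group, C1 holds a methyl group and the hydrogen H1. The acetyl(methyl)amino group is attached to C1 through its nitrogen, which also bears a methyl and an acetyl group; the trifluoromethyl group is attached through its carbon, which bears three fluorines. In both members the H1-O3 bond forms, the H1-C1 bond breaks and the C8-N5 bond breaks, and C1-C8 rises to a double bond. The varied group stands directly on a reacting atom, C1. Each reaction gives two products: an alkene whose double bond joins C1 and C8, with the varied group and the methyl group still on C1, and dimethylhydroxylamine, in which N5 keeps its two methyl groups and O3 carries the former H1.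

Two barriers that lie 1.0 kcal/mol or less apart count as too close to call; either member's barrier starts from the reactant at its lowest located minimum; every barrier below is computed at B3LYP-D3(BJ)/def2-SVP in the gas phase; one set of geometries, from B3LYP-D3(BJ)/def2-SVP, serves both kinds of energy, and the harmonic frequencies come from there too; 298.15 K and 1 atm, ideal gas, are the conditions of the free energies.

The acetyl(methyl)amino member comes to a barrier of 19.4 kcal/mol in electronic energy, the trifluoromethyl member to one of 15.8 kcal/mol, a gap of 3.6 kcal/mol with the trifluoromethyl member as the lower.

In free energy, the acetyl(methyl)amino member has a barrier of 14.3 kcal/mol and the trifluoromethyl member one of 11.2 kcal/mol; the gap is 3.1 kcal/mol, and the lower barrier is the trifluoromethyl member's.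

The change from electronic energy to free energy moves the acetyl(methyl)amino member's barrier by -5.1 kcal/mol and the trifluoromethyl member's by -4.6 kcal/mol; taken as the trifluoromethyl member's barrier less the acetyl(methyl)amino member's, the gap is -3.6 kcal/mol in electronic energy and -3.1 kcal/mol in free energy, a move of 0.5 kcal/mol.

Among 65 counted pairs that 82 reactions of the class form, 4.5 kcal/mol is the median size of a barrier's move and 0.9 kcal/mol that of a gap's; eight of ten gaps move by 1.5 kcal/mol or less; taken over the 57 pairs whose gap is called in electronic energy: the same order in free energy in 46, the other order in none, too close to call in 11; this pair is one of those counted.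

For a further pair of this class, the gap in electronic energy carries over to free energy as it is, within 1.5 kcal/mol in eight cases of ten; against a gap's 0.9 kcal/mol, a barrier's own median move is 4.5 kcal/mol: twice as much or more; how true the harmonic treatment is lies outside these numbers.

This pair's gap moves by 0.5 kcal/mol, within the allowance of 1.5 kcal/mol; and the order stands: the lower barrier is the trifluoromethyl member's in electronic energy and in free energy.

How often such an estimate holds was counted on some computed cases of the class; for further cases it may hold less often.

Outside that comparison, on the same geometries, the more reliable ωB97M-V/def2-TZVP gives electronic barriers of 28.9 kcal/mol for the acetyl(methyl)amino member and 23.5 kcal/mol for the trifluoromethyl member.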